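Notes for later, drawings to start with.

The first reaction as drawn: `NC[C:11]#[N:10].C[CH2:12][O:9]N>>C[CH2:12]/[N:10]=[C:11](/CN)[O:9]N`. The second reaction as drawn: `CC(=O)[N:6]=[C:7]=O.O=[CH2:1]>>CC(=O)[NH:6][C:7](=O)[CH:1]=O`. Of aminoacetonitrile with ethoxyamine and acetyl isocyanate with formaldehyde, which has the higher barrier, and what happens to the gap between them on the way from electronic energy to free energy?

Start with the first reaction. One partner is aminoacetonitrile, `NC[C:11]#[N:10]`: a methylene carbon with an amino group on one side and a cyano group on the other. The cyano carbon is C11, the cyano nitrogen is N10, and they share a triple bond at the start. The other partner is ethoxyamine, `C[CH2:12][O:9]N`: an ethyl group whose methylene carbon, C12, is bonded to O9, and O9 carries an amino group on its other side. Now the changes. C12-O9 breaks, so the ethyl group comes off the oxygen. C12-N10 forms, which puts the ethyl group on the old cyano nitrogen. O9-C11 forms, which puts the oxygen, still holding its amino group, on the old cyano carbon. C11-N10 drops to a double bond. The reacting atoms C11, N10, C12 and O9 form a ring of four atoms at the transition state. The product is `C[CH2:12]/[N:10]=[C:11](/CN)[O:9]N`. In it C11 has three neighbours: N10 through the double bond, O9 through a single bond, and the methylene carbon of the aminomethyl arm. N10 bears the ethyl group. The cyano group is gone, and so is the link from the ethyl group to oxygen. The hydrogens of this reaction sit on the methyl carbon, on the two methylene carbons and on the two amino groups, and every one of them keeps its bond.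

On to the second reaction. Acetyl isocyanate, `CC(=O)[N:6]=[C:7]=O`, has an acetyl group on N6; N6 has a double bond to C7, and C7 has a further double bond to an oxygen. Formaldehyde, `O=[CH2:1]`, is the partner: C1 has a double bond to oxygen and carries H1 beside one further hydrogen. C1-H1 breaks, so H1 comes off the formaldehyde carbon. N6-H1 forms, and the acetyl nitrogen now holds a hydrogen. C7-C1 forms, a new carbon-carbon bond between the old isocyanate carbon and the old formaldehyde carbon. N6-C7 drops to a single bond. The reacting atoms C7, N6, H1 and C1 form a ring of four atoms at the transition state. The product is `CC(=O)[NH:6][C:7](=O)[CH:1]=O`, an open chain: the acetyl group, then N6 with the former H1, then C7 with its carbonyl oxygen, then C1 with its own carbonyl oxygen and its remaining hydrogen. The isocyanate group is gone, and the chain now carries three carbonyl groups. The other hydrogens sit on the acetyl methyl carbon and on C1.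

Now the drawings next to each other. Neither holds a ring in its reactants or its product, and no atom in either bears a formal charge. Each starts with a carbon joined to a nitrogen by a multiple bond, and in each one bond of the partner breaks, its two ends landing on that carbon and that nitrogen. What lands on the nitrogen is an ethyl group in the first reaction and a lone hydrogen in the second reaction. What lands on the carbon is an oxygen in the first reaction and a carbon in the second reaction. The groups around them differ too: amino groups in the first reaction, an acetyl group and carbonyl oxygens in the second reaction.

Reading the two drawings side by side, in the second reaction a hydrogen is among the atoms whose bonds form or break, in the first reaction none is; both start from two molecules and end as one; the two are paired because their electronic barriers lie within 5.0 kcal/mol, their heavy atoms within three, they share no molecule and are not of one class.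

All barriers here stand at ωB97M-V/def2-TZVP on geometries from B3LYP-D3(BJ)/def2-SVP in the gas phase; each barrier is counted from the separated molecules. Zero-point and thermal terms come from a frequency calculation at B3LYP-D3(BJ)/def2-SVP, at 298.15 K.

The first reaction's barrier in kcal/mol: electronic energy 74.4; with zero-point energy 73.5; enthalpy 73.3; free energy (harmonic, 1 atm) 85.1; free energy (low modes after Grimme, 1 M) 83.9. For the second reaction, in kcal/mol: 70.3 in electronic energy, 68.2 with zero-point energy, 67.6 as an enthalpy, 78.5 as a free energy (harmonic, 1 atm), 77.1 as a free energy (low modes after Grimme, 1 M).

From 1 atm to 1 M both free-energy barriers fall by 1.9 kcal/mol at 298.15 K (RT ln 24.46): in each reaction two molecules become one saddle point. Apart from the standard state, the last step moves the first reaction's barrier by about +0.6 and the second's by about +0.4 kcal/mol: the low modes' treatment after Grimme.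

In electronic energy the first reaction's barrier is the higher by 4.1 kcal/mol, in free energy (low modes after Grimme, 1 M) by 6.8 kcal/mol: the gap has grown by 2.7 kcal/mol. Step by step, the first reaction's barrier less the second's changes by +1.2 with zero-point energy, by +0.4 on the way to enthalpy, by +0.9 on the way to free energy and by +0.2 kcal/mol in the last step; a plus raises the first reaction's barrier against the second's. The largest of the four parts is that of zero-point energy; that step leads in 57 of every 100 pairs of this kind (a hydrogen at the changing bonds in one reaction alone; both from two molecules to one) chosen as this one is, computed alike, in which one step leads at all. With zero-point energy the second reaction's barrier changes by -2.1 and the first reaction's by -0.9 kcal/mol: the lower step is the second reaction's.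

C1-H1, the bond that breaks in the second reaction, sits on the carbon of formaldehyde. Counted off the drawings, the first reaction has eleven bonds to hydrogen at its start and the second five. Above 2,500 cm-1 the first reaction has eleven modes in the two separate molecules and eleven at the saddle point, the second five and four; in both the first count equals the number of bonds to hydrogen atoms; the second reaction has one such mode fewer at its saddle point and one bond to hydrogen that breaks, C1-H1; the first reaction has none fewer and none that breaks. The modes above 2,500 cm-1 move the first reaction's barrier by +0.4 and the second's by -4.3 kcal/mol: the second reaction's part is the lower; all other modes together move the first's by -1.3 and the second's by +2.2 kcal/mol. As in 67 of 100 pairs of this kind, the reaction with a hydrogen among the atoms whose bonds form or break has the lower zero-point step; this share is counted over all pairs of the kind, and asks only which zero-point step is the lower. The modes above 2,500 cm-1 are the stretches of the bonds to hydrogen; in the second reaction the hydrogen whose bond breaks has no such stretch at the saddle point, and that stretch's zero-point energy comes off the barrier; of the gap of 4.7 kcal/mol that the modes above 2,500 cm-1 put between the two zero-point steps, all other modes together close 3.5 kcal/mol again.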